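Two bonds have to be made in `CC[C:4](=[C:6]=[O:2])[C:10](C)=[O:9].C[CH:1]=[O:8]>>CC[C:4]1=[C:10](C)[O:9][C@@H:1](C)[O:8][C:6]1=[O:2]`, O9-C1 and C6-O8, and none has to be broken outright. The step drawn here, read from left to right, is a [4+2] cycloaddition of an alpha-oxoketene with a carbonyl compound to a 1,3-dioxin-4-one. The ketene, `CC[C:4](=[C:6]=[O:2])[C:10](C)=[O:9]`, has C4 double-bonded to C6, and C6 double-bonded to O2. C4 also bears an ethyl group and an acetyl group. The carbonyl carbon of that acetyl group is C10, which carries a methyl group and the oxygen O9. C10 and C4 are joined by a single bond as drawn, so O9, C10, C4 and C6 make a run of four atoms with a double bond at each end. The aldehyde, `C[CH:1]=[O:8]`, is acetaldehyde: C1 bears a methyl group and a hydrogen and is double-bonded to O8. It brings two atoms to the reaction, C1 and O8.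

O9 of the acetyl group bonds to C1 of the aldehyde, and C6 of the ketene bonds to O8 of the aldehyde. O9-C10 drops to a single bond, C4-C6 drops to a single bond, C1-O8 drops to a single bond, and C10-C4 rises to a double bond. The product, `CC[C:4]1=[C:10](C)[O:9][C@@H:1](C)[O:8][C:6]1=[O:2]`, has a new six-membered ring made of C4, C10, O9, C1, O8 and C6. C1 now carries two ring oxygens beside its methyl group and its hydrogen, and it is a stereocentre as drawn. C6 now bears the ring oxygen O8 as well as the carbonyl oxygen O2, so it is an ester carbon. The ethyl group sits on C4 and the methyl group on C10, at the two ends of the new ring double bond.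

The geometries come from B3LYP-D3(BJ)/def2-SVP; the barriers, electronic energies in the gas phase, count from the separated molecules. From M06-2X/def2-TZVP to ωB97M-V/def2-TZVP this step's barrier goes from 7.9 kcal/mol to 6.3 kcal/mol: by -1.6 kcal/mol. Its class, 70 steps computed alike, has a median of -1.5 kcal/mol for that change, with eight of ten from -2.1 kcal/mol to -0.9 kcal/mol: this step lies inside that span. For a next step of this class computed alike: add the class's median to the barrier at M06-2X/def2-TZVP and allow for 0.6 kcal/mol: in eight of ten or more of these steps the sum lay that near the barrier at ωB97M-V/def2-TZVP. On this step itself 7.9 kcal/mol with the median added gives 6.4 kcal/mol, 0.1 kcal/mol from the 6.3 kcal/mol at ωB97M-V/def2-TZVP: within that allowance; taken as it is, the barrier at M06-2X/def2-TZVP misses that at ωB97M-V/def2-TZVP by 1.6 kcal/mol; this step is one of the 70 steps counted.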